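The bonds to make and to break stand in `C=[C:9]([OH:1])[NH:6][C:8](=C)O>>C=[C:8](O)[OH:1].C=[C:9]=[NH:6]`: C8-O1 forms, while N6-C8 and C9-O1 break. A class means here the same pattern of bonds that form, break or change their order, between the same elements; its members are steps of two public data sets, computed anew.

The reactant, `C=[C:9]([OH:1])[NH:6][C:8](=C)O`, is an open-chain molecule with N6 at its centre. N6 carries one hydrogen and is bonded to the two carbons C8 and C9. Each of these carbons bears a hydroxyl group and is joined by a double bond to a methylene end, so the two arms of the molecule are alike as drawn. O1 is the oxygen of the hydroxyl group on C9. The hydroxyl group on C8 carries no label, and it stays on C8 in the drawn product. Four bonds are listed as changing, and the fourth is N6-C9, drawn as a single bond in the reactant. No atom carries a formal charge on either side of the arrow, and no hydrogen changes its atom as drawn. Neither methylene end takes part in a listed bond change. At the saddle point the reacting atoms form a ring of four atoms: C8, O1, C9 and N6.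

The one molecule gives two products. In `C=[C:8](O)[OH:1]` the new bond is C8-O1, and C8 now bears two hydroxyl groups beside its double bond to the methylene end. The second product, `C=[C:9]=[NH:6]`, is a ketenimine. There N6-C9 rises to a double bond, C9 now stands between two double bonds, and N6 bears its hydrogen and C9 alone.

Counted from the minimum at the reactant end of the path: electronic energies, gas phase, geometries from B3LYP-D3(BJ)/def2-SVP throughout. -1.9 kcal/mol: by so much this step's barrier moves from M06-2X/def2-TZVP, 87.9 kcal/mol, to ωB97M-V/def2-TZVP, 86.0 kcal/mol. Over 143 steps of the class, computed alike, that change has a median of -3.2 kcal/mol; its middle eight tenths run from -3.8 kcal/mol to -2.0 kcal/mol: this step lies over the upper end of that span. In eight of ten or more of these steps the class's median, added to the barrier at M06-2X/def2-TZVP, gave the barrier at ωB97M-V/def2-TZVP to within 1.2 kcal/mol: on a next step of the class computed alike allow for that much. For this step the sum did not come within the allowance: 84.7 kcal/mol, 1.3 kcal/mol from its barrier at ωB97M-V/def2-TZVP; without the median added the miss is 1.9 kcal/mol; this step is one of the 143 steps counted.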